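Student: How high is the barrier when `C=NN(O)C(O)CN` falls apart into `C/N=N/O` and `N/C=C\O`, and what does the transition state look like?

Tutor: Let me begin with someone who saw the drawn structures alone. The forecaster thought at once of a fragmentation that passes through a ring of six reacting atoms. The forecaster pictured a hydrogen crossing that ring while a sigma bond opens on the far side of it.

Before following that reasoning further, read the drawing yourself; the labelled form is `N[CH2:7][CH:5](O)[N:2](O)[N:3]=[CH2:8]`. H7 sits on C7, the carbon that also carries the amino group. C7 is joined to C5, which carries a hydroxyl group and is bonded to N2. N2 bears its own hydroxyl group and is bonded to N3, and N3 is doubly bonded to the methylene carbon C8. Going from C8 through N3, N2, C5 and C7 to H7 gives the six atoms of the ring. In the step, C8-H7 forms. H7-C7 breaks. N2-C5 breaks. That releases two fragments. C5-C7 rises to a double bond, N2-N3 rises to a double bond, and C8-N3 drops to a single bond.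

Now the forecast. The forecaster reasoned that the hydroxyl group on C5 would steady positive character growing there as the bond to N2 stretches. It reasoned that the amino group on C7 would make H7 readier to leave with its electrons. The forecaster argued that the hydroxyl group on N2 would make that nitrogen a fair leaving partner. From these points the forecaster expected the donor groups to bring the barrier down from what a thermal fragmentation of this type would ask, while two sigma bonds would still have to give way in one motion. For the geometry, the forecaster expected H7 to lie roughly midway between its two carbons, and it expected N2-C5 to be stretched considerably. The forecaster judged that the motion around the ring would be balanced, so the transition state should be central.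

Now the calculation, geometry to begin with. In the starting minimum the calculation gives H7-C7 measuring 1.10 Å at the reactant end of the path and N2-C5 measuring 1.49 Å. At the saddle point it finds 1.44 Å for C8-H7 and 1.32 Å for H7-C7 and 2.05 Å for N2-C5 at the transition state. To say how far each bond has travelled we need a convention: the charges are IAO charges and the bond orders are of Wiberg's kind, in the IAO basis, at B3LYP-D3(BJ)/def2-SVP. On that footing, C8-H7 has made 42% of its change in bond order at the transition state, and H7-C7 has made 46% of its change in bond order. For the bond between nitrogen and carbon, N2-C5 has made 55% of its change in bond order. The calculation also gives a synchronicity of 0.92 at the transition state, and along the path the bonds change in one stage. The hydrogen in flight carries 0.15 e on H7 at the transition state, and its destination carries -0.24 e on C8.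

Your question about height needs a convention too: energies are given in electronic energy at ωB97M-V/def2-TZVP//B3LYP-D3(BJ)/def2-SVP in the gas phase, unless something else is named, and a barrier is counted from the minimum at the reactant end of the path. The calculation then gives a barrier of 43.9 kcal/mol in electronic energy above the minimum at the reactant end of the path at ωB97M-V/def2-TZVP//B3LYP-D3(BJ)/def2-SVP in the gas phase. Across the methods applied, the same saddle point gives a barrier in electronic energy above the minimum at the reactant end of the path in the gas phase of 36.1 kcal/mol at B3LYP-D3(BJ)/def2-SVP, 43.7 kcal/mol at M06-2X/def2-TZVP and 43.9 kcal/mol at ωB97M-V/def2-TZVP. For the whole step it gives a reaction energy of -4.7 kcal/mol in electronic energy between the minima at the two ends of the path at ωB97M-V/def2-TZVP//B3LYP-D3(BJ)/def2-SVP in the gas phase.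

That leaves the verdicts, item by item. On the height: the blind forecast of 32.0 kcal/mol for the barrier in electronic energy above the minimum at the reactant end of the path at ωB97M-V/def2-TZVP//B3LYP-D3(BJ)/def2-SVP in the gas phase came out 11.9 kcal/mol too low. On the breaking bond to hydrogen: the blind forecast of 1.35 Å for H7-C7 at the transition state came out 0.03 Å too long, which counts as a hit. On the breaking bond to nitrogen: the forecast of 2.00 Å for N2-C5 came out 0.05 Å too short, which counts as a hit. On the place of the saddle point along the path: the blind forecast that the transition state would be central holds: the transition state is central.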